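`N#C[C:9]1=[C:6](C#N)[C@:3]2(c3ccc(F)cc3)[CH:4]=[CH:8][C@H:11]1[CH2:2][CH2:5]2`

The bonds to watch are C3-C5 and C11-C2, in `N#C[C:9]1=[C:6](C#N)[C@:3]2(c3ccc(F)cc3)[CH:4]=[CH:8][C@H:11]1[CH2:2][CH2:5]2>>N#C[c:9]1[c:6](C#N)[c:3](-c2ccc(F)cc2)[cH:4][cH:8][cH:11]1.[CH2:2]=[CH2:5]`. As drawn, from left to right, this step is a retro-Diels-Alder loss of an alkene from a bicyclooctadiene to an arene. Note to self: C3-C5 and C11-C2 break, and no new bond links atoms that were apart in the reactant. The reactant is a bicycle with C3 and C11 as bridgeheads and three two-carbon bridges between them. One bridge is C6 and C9, double-bonded to each other, with a cyano group on each carbon. Another is C4 and C8, also double-bonded, each carbon bearing one hydrogen. The third is the methylene pair C5 and C2, joined by a single bond, with C5 attached to C3 and C2 attached to C11. C3 carries a fluorophenyl group, its fluorine para to the attachment, and C11 carries one hydrogen. Both bridgeheads are stereocentres in the reactant; the arene has none. On the product side the methylene pair is ethene, and C2-C5 rises to a double bond. The six atoms C3, C6, C9, C11, C8 and C4 make up the benzene ring of the other product, with the two cyano groups on neighbouring carbons and the fluorophenyl group on the carbon next to C6. C3-C6, C3-C4, C9-C11 and C11-C8, single as drawn in the reactant, gain double-bond character. C6-C9 and C8-C4, double as drawn in the reactant, are ring bonds of the arene. One set of geometries, optimised at B3LYP-D3(BJ)/def2-SVP, serves both levels; reaction energies are differences between the separate, relaxed molecules of the two sides; the comparison is of electronic energies in the gas phase. This step's reaction energy reads -0.8 kcal/mol at B3LYP-D3(BJ)/def2-SVP and 3.1 kcal/mol at ωB97M-V/def2-TZVP: a shift of +3.9 kcal/mol; the two levels give the reaction energy opposite signs. Over 149 counted steps of this class, the shift has its median at +3.6 kcal/mol; +2.4 kcal/mol to +5.3 kcal/mol holds eight of ten; among those counted, this step lies inside that span. For a further step in this class, add 3.6 kcal/mol to the value at B3LYP-D3(BJ)/def2-SVP, and the result estimates that step's reaction energy at ωB97M-V/def2-TZVP; 1.7 kcal/mol is the margin, that span's farthest reach from its median; the margin tells how well the one level can stand in for the other in this class, not how accurate either is. Applied to this step, the rule turns -0.8 kcal/mol into 2.8 kcal/mol (plus 3.6 kcal/mol); the calculation at ωB97M-V/def2-TZVP has 3.1 kcal/mol; the two values lie 0.3 kcal/mol apart, inside the margin.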